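A: The bonds at stake stand in `CO[C:7]1=[C:9](OC)[C@@H:8](c2ccco2)[C:1]1=O>>CO[C:7](/[C:9](OC)=[CH:8]\c1ccco1)=[C:1]=O`: C1-C8 breaks, C1-C7 rises to a double bond, C9-C8 rises to a double bond, and C7-C9 drops to a single bond.

B: And the groups on those atoms?

A: C7 and C9 each carry a methoxy group, C8 carries a furan ring and a hydrogen, and C1 carries the carbonyl oxygen.

B: So the left side holds a four-membered ring, and on the right side that ring is open.

A: The step drawn here, read from left to right, is an electrocyclic ring opening of a cyclobutenone to a vinylketene.

B: Then the open questions. How high is the barrier of this step? What does it come to in each kind of energy? How far does it move between levels of theory on the same geometries? And where does the step end?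

A: Barriers are counted from the minimum at the reactant end of the path; unless something else is named they are given in electronic energy, in the gas phase, at ωB97M-V/def2-TZVP//B3LYP-D3(BJ)/def2-SVP. On that footing the calculation gives a barrier of 30.6 kcal/mol in electronic energy above the minimum at the reactant end of the path at ωB97M-V/def2-TZVP//B3LYP-D3(BJ)/def2-SVP in the gas phase.

B: Take the next kind of energy, with zero-point energy.

A: The step then has a barrier of 28.9 kcal/mol in electronic energy with zero-point energy above the minimum at the reactant end of the path at ωB97M-V/def2-TZVP//B3LYP-D3(BJ)/def2-SVP in the gas phase.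

B: Enthalpy?

A: The saddle point then stands at a barrier of 28.8 kcal/mol in enthalpy above the minimum at the reactant end of the path at ωB97M-V/def2-TZVP//B3LYP-D3(BJ)/def2-SVP in the gas phase.

B: What is the free energy of activation, in a sentence?

A: The free energy of activation is the gap in Gibbs energy between the transition state and the reactant at a given temperature and standard state.

B: And its value for this step?

A: The harmonic treatment brings a barrier of 29.7 kcal/mol in free energy (harmonic, 1 atm) above the minimum at the reactant end of the path at ωB97M-V/def2-TZVP//B3LYP-D3(BJ)/def2-SVP in the gas phase. The other standard state brings a barrier of 29.7 kcal/mol in free energy (harmonic, 1 M) above the minimum at the reactant end of the path at ωB97M-V/def2-TZVP//B3LYP-D3(BJ)/def2-SVP in the gas phase.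

B: And the low modes?

A: Treated after Grimme, they give a barrier of 29.2 kcal/mol in free energy (low modes after Grimme, 1 atm) above the minimum at the reactant end of the path at ωB97M-V/def2-TZVP//B3LYP-D3(BJ)/def2-SVP in the gas phase. With the other standard state the step has a barrier of 29.2 kcal/mol in free energy (low modes after Grimme, 1 M) above the minimum at the reactant end of the path at ωB97M-V/def2-TZVP//B3LYP-D3(BJ)/def2-SVP in the gas phase.

B: Now the same geometries at other levels.

A: The barrier in electronic energy above the minimum at the reactant end of the path in the gas phase, always with the saddle point and the minima on both sides as optimised at B3LYP-D3(BJ)/def2-SVP, comes to 25.5 kcal/mol at B3LYP-D3(BJ)/def2-SVP, 29.5 kcal/mol at M06-2X/def2-TZVP, 29.8 kcal/mol at PBE0-D3(BJ)/def2-SVP, 31.8 kcal/mol at ωB97X-D/6-311+G(d,p) and 30.6 kcal/mol at ωB97M-V/def2-TZVP.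

B: Counted against the geometry's own level, what are the shifts?

A: In electronic energy in the gas phase, the change from B3LYP-D3(BJ)/def2-SVP to M06-2X/def2-TZVP//B3LYP-D3(BJ)/def2-SVP raises the barrier, counted from the minimum at the reactant end of the path, by 4.0 kcal/mol. Next, in electronic energy in the gas phase, the change from B3LYP-D3(BJ)/def2-SVP to PBE0-D3(BJ)/def2-SVP//B3LYP-D3(BJ)/def2-SVP raises the barrier, counted from the minimum at the reactant end of the path, by 4.3 kcal/mol. Last, in electronic energy in the gas phase, the change from B3LYP-D3(BJ)/def2-SVP to ωB97X-D/6-311+G(d,p)//B3LYP-D3(BJ)/def2-SVP raises the barrier, counted from the minimum at the reactant end of the path, by 6.3 kcal/mol.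

B: Where does the step lead?

A: The opening has a reaction energy of 14.5 kcal/mol in electronic energy between the minima at the two ends of the path at B3LYP-D3(BJ)/def2-SVP in the gas phase. The step has a reaction energy of 18.4 kcal/mol in electronic energy between the minima at the two ends of the path at ωB97M-V/def2-TZVP//B3LYP-D3(BJ)/def2-SVP in the gas phase.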